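`C[C@H:4]1[CH:1]=[C:6](c2cccc(Cl)c2)[CH2:3][S:2]1(=O)=O`

C4 carries a methyl group and one hydrogen, and it is bonded to S2 and to C1. C3 is a plain methylene, bonded to S2 from the other side of the ring. S2 bears two oxygens, each joined to it by a double bond. C1 has one hydrogen and is joined by a double bond to C6, and C6 bears an aryl group, a phenyl ring with a chlorine on it. The ring has five atoms: S2, C4, C1, C6 and C3.

What does the drawing ask of these atoms? The step as drawn is `C[C@H:4]1[CH:1]=[C:6](c2cccc(Cl)c2)[CH2:3][S:2]1(=O)=O>>C/[CH:4]=[CH:1]/[C:6](c1cccc(Cl)c1)=[CH2:3].O=[S:2]=O`.

As drawn, from left to right, this step is a cheletropic loss of sulfur dioxide from a 3-sulfolene to a diene.

Two bonds break, C4-S2 and C3-S2, and S2 leaves with its two oxygens. C4-C1 rises to a double bond, C6-C3 rises to a double bond, and C1-C6 drops to a single bond. On the right stand two molecules: the open chain of C4, C1, C6 and C3 with its methyl and aryl groups, and sulfur dioxide.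

What would one expect from these structures alone, with no calculation at hand? The forecaster reasoned that both carbon-sulfur bonds would break through a single transition state. It pictured the electrons reorganizing in one event, with no intermediate on the way. The two breaking bonds should differ in strength. C3-S2 was thought to be the stronger bond of the two. The forecaster reasoned that the methyl group would stabilise the character developing at C4, so C4-S2 should lengthen first and C3-S2 should lag.

How high should the barrier be, and where should the transition state sit? The forecaster reasoned from the parent ring. It expected the methyl and aryl groups to stabilise the developing diene and the loosening bonds, and it expected a barrier slightly below that of the parent. The conjugated diene was thought to keep the transition state near the middle of the path. The forecaster pictured both carbon-sulfur bonds stretched there and the diene partly formed.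

Now the path itself, followed from the reactant end. What follows is electronic energy at B3LYP-D3(BJ)/def2-SVP in the gas phase wherever nothing else is named, with each barrier counted from the minimum at the reactant end of the path. The charges are IAO charges and the bond orders are of Wiberg's kind, in the IAO basis. Where do the two carbon-sulfur bonds stand on the climb? 26% into the stretch of the path in which the bonds change, the electronic energy at B3LYP-D3(BJ)/def2-SVP in the gas phase stands at 12.3 kcal/mol above the minimum at the reactant end of the path; C4-S2 is 2.07 Å long (bond order 0.57), C3-S2 is 1.89 Å long (0.69).

Where does the transition state lie? The transition state lies at 56% of the stretch of the path in which the bonds change. The climb to it comes out as a 19.7 kcal/mol barrier in electronic energy above the minimum at the reactant end of the path at B3LYP-D3(BJ)/def2-SVP in the gas phase. Beside that figure stands a 32.4 kcal/mol barrier in electronic energy above the minimum at the reactant end of the path at ωB97M-V/def2-TZVP//B3LYP-D3(BJ)/def2-SVP in the gas phase. The blind forecast of 30.0 kcal/mol for the barrier in electronic energy above the minimum at the reactant end of the path at B3LYP-D3(BJ)/def2-SVP in the gas phase was 10.3 kcal/mol too high. For the place of the saddle point, the blind forecast that the transition state would be central holds: judged by how far the bond changes have come, the transition state is central.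

Do the two bonds change together or one after the other? C4-S2 reaches half of its change at 48% of the stretch of the path in which the bonds change, and C3-S2 reaches half of its change at 60% of that stretch. At the transition state, C4-S2 is further along than C3-S2. Concerning the sequence, the blind forecast that C4-S2 would change before C3-S2 along the path has the numbers leaning its way: they put C4-S2 ahead, though not by enough on every measure for a firm call. The forecast that the path would run in one stage holds: the path runs in one stage.

What stands past the saddle point? The same two bonds are the ones to look at again. 75% into the stretch of the path in which the bonds change, the electronic energy at B3LYP-D3(BJ)/def2-SVP in the gas phase stands at 16.1 kcal/mol above the minimum at the reactant end of the path; C4-S2 is 2.66 Å long (bond order 0.11), C3-S2 is 2.44 Å long (0.21). At 75% of that stretch the path is not yet at its end: the energy there lies 14.9 kcal/mol above the minimum at the product end of the path. The calculation gives a 1.2 kcal/mol reaction energy in electronic energy between the minima at the two ends of the path at B3LYP-D3(BJ)/def2-SVP in the gas phase. For steps of this kind the more reliable ωB97M-V/def2-TZVP puts the reaction energy about 13 kcal/mol higher than B3LYP-D3(BJ)/def2-SVP does, which would make it about +14 kcal/mol for this step.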